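Student: When somebody quotes "the barrier" of this cycloaddition, which number is meant?

Start with the drawn structures. In `N#C[C:7]#[N+:8][O-:2]` the carbon C7 carries a cyano group and is joined to N8, which bears the oxide oxygen O2. In `CC/[CH:6]=[CH:4]/C=O` the alkene carbon C4 carries the aldehyde group and C6 carries an ethyl group. To reach `CC[C@@H:6]1[O:2][N:8]=[C:7](C#N)[C@H:4]1C=O`, the bond C7-C4 forms and the bond O2-C6 forms, while C4-C6 drops to a single bond and C7-N8 drops to a double bond. The product ring has five members.

The forecaster reasoned that the cyano group makes the dipole electron-poor and very reactive. It reasoned that the enal is electron-poor as well, so that the two partners should be poorly matched. It therefore expected a barrier above that of a simple alkyl alkene, yet one that the dipole's inherent reactivity should keep down. For the reaction energy, the forecaster argued that two pi bonds are traded for two sigma bonds, and it expected a strong release of energy that the cyano group should hardly alter.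

Now a convention is needed: what follows is electronic energy at ωB97M-V/def2-TZVP on geometries from B3LYP-D3(BJ)/def2-SVP in the gas phase wherever nothing else is named, with each barrier counted from the separated molecules. For this saddle point the calculation finds a barrier in electronic energy above the separated molecules at ωB97M-V/def2-TZVP//B3LYP-D3(BJ)/def2-SVP in the gas phase that comes to 13.9 kcal/mol. On the height of the climb, the blind forecast of 10.5 kcal/mol for the barrier in electronic energy above the separated molecules at ωB97M-V/def2-TZVP//B3LYP-D3(BJ)/def2-SVP in the gas phase came out 3.4 kcal/mol too low. The two sides of the reaction are separated by a reaction energy of -48.2 kcal/mol in electronic energy between the separate, relaxed molecules of the two sides at ωB97M-V/def2-TZVP//B3LYP-D3(BJ)/def2-SVP in the gas phase. The blind forecast of -47.0 kcal/mol for the reaction energy in electronic energy between the separate, relaxed molecules of the two sides at ωB97M-V/def2-TZVP//B3LYP-D3(BJ)/def2-SVP in the gas phase came out 1.2 kcal/mol too high, which counts as a hit.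

Next, the kind of energy. With vibrations in their ground state included, going from electronic energy to electronic energy with zero-point energy at B3LYP-D3(BJ)/def2-SVP in the gas phase moves the barrier, counted from the separated molecules, by 0.2 kcal/mol, which counts as about the same. One kind further, going from electronic energy to enthalpy at B3LYP-D3(BJ)/def2-SVP in the gas phase moves the barrier, counted from the separated molecules, by 0.2 kcal/mol, which counts as about the same. The free energy of activation is the difference in free energy between the saddle point and the starting molecules, with thermal and entropic terms included at a chosen temperature and standard state. Here the computed value is a barrier in free energy (harmonic, 1 atm) above the separated molecules at ωB97M-V/def2-TZVP//B3LYP-D3(BJ)/def2-SVP in the gas phase that comes to 24.7 kcal/mol. Treating the low modes differently leads to a barrier in free energy (low modes after Grimme, 1 atm) above the separated molecules at ωB97M-V/def2-TZVP//B3LYP-D3(BJ)/def2-SVP in the gas phase that comes to 25.5 kcal/mol. Changing the standard state as well leaves a barrier in free energy (low modes after Grimme, 1 M) above the separated molecules at ωB97M-V/def2-TZVP//B3LYP-D3(BJ)/def2-SVP in the gas phase that comes to 23.7 kcal/mol.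

Finally, the level of theory: keeping the structures of the saddle point and of the minima on both sides as B3LYP-D3(BJ)/def2-SVP gave them, the barrier in electronic energy above the separated molecules in the gas phase is 10.5 kcal/mol at B3LYP-D3(BJ)/def2-SVP, 15.4 kcal/mol at M06-2X/6-311+G(d,p), 11.0 kcal/mol at PBE0-D3(BJ)/def2-SVP, 15.0 kcal/mol at ωB97X-D/6-311+G(d,p) and 13.9 kcal/mol at ωB97M-V/def2-TZVP.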